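`C[N:4](O)[CH:8](C)C.N=[C:7]=[O:3]`

The bonds to settle are N4-C7, C8-O3, C8-N4 and C7-O3, in the step `C[N:4](O)[CH:8](C)C.N=[C:7]=[O:3]>>[H]/N=[C:7](/[O:3][CH:8](C)C)[N:4](C)O`. What is called its class here: steps of two public data sets, computed anew, whose bonds form, break and change in order between the same elements and in the same pattern as this one's.

What are the two molecules? The one on the left is a hydroxylamine whose nitrogen, N4, carries three groups: a methyl group, a hydroxyl group and an isopropyl group bound through its methine carbon, C8. C8 bears one hydrogen and two methyl groups. The partner is isocyanic acid, a chain of three heavy atoms: a nitrogen bearing one hydrogen, the carbon C7, and the terminal oxygen O3. C7 has a double bond to each of its two neighbours and bears no hydrogen.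

What has to change between them? Two bonds form and one breaks. The C8-N4 bond breaks, so the isopropyl group leaves N4. N4-C7 is a new bond, and C8-O3 is a new bond. C7-O3 drops to a single bond.

Which atoms take no part? The hydroxyl group and the methyl group on N4 stand on both sides of the arrow as drawn. The double bond from C7 to the other nitrogen also stands on both sides, and that nitrogen keeps its hydrogen. No hydrogen passes from one molecule to the other.

What shape do the reacting atoms take? At the saddle point N4, C7, O3 and C8 form a ring of four atoms.

What is new in the product? O3 now bears the isopropyl group through C8, and C7 bears N4, which keeps its methyl and hydroxyl groups.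

Gas phase, electronic energies, barriers from the separated molecules; the geometries come from B3LYP-D3(BJ)/def2-SVP. This step's barrier is 66.0 kcal/mol at M06-2X/def2-TZVP and 63.9 kcal/mol at ωB97M-V/def2-TZVP: it moves by -2.1 kcal/mol. In its class, 121 steps computed alike, the same change comes to -1.0 kcal/mol in the median and to between -2.4 kcal/mol and -0.1 kcal/mol in eight of ten: this step lies inside that span. Add the class's median to a barrier at M06-2X/def2-TZVP: in eight of ten or more of these steps the sum lay within 1.4 kcal/mol of the barrier at ωB97M-V/def2-TZVP; on a next step of the class allow for as much. For this step too the sum came within the allowance: 65.0 kcal/mol, 1.1 kcal/mol from its barrier at ωB97M-V/def2-TZVP; without the median added the miss is 2.1 kcal/mol; this step is one of the 121 steps counted.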